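Read the drawing at the atoms that react: `c1c[cH:9][n:2][n:5][cH:6]1.CC(C)(C1CC1)[C:4]#[CH:7]>>CC(C)(C1CC1)[c:4]1[cH:9]cc[cH:6][cH:7]1.[N:5]#[N:2]`. In the alkyne, C4 carries a quaternary carbon with two methyl groups and a cyclopropyl ring on it, and C7, the other end of the triple bond, carries one hydrogen. In the six-membered ring of the pyridazine, C6 and C9 each carry one hydrogen, C6 has N5 as its ring neighbour and C9 has N2, and two further ring carbons, each with one hydrogen, link C6 and C9 on the other side.

As drawn, from left to right, this step is a Diels-Alder reaction of a triazine or pyridazine with an alkyne in which dinitrogen leaves in the same kinetic step.

From the saddle point the path followed at this level leads down to the aromatic ring and dinitrogen and passes the bicyclic adduct's geometry without stopping at a minimum.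

The alkyne bridges the two hydrogen-bearing carbons next to the nitrogens: C6-C7 forms and C9-C4 forms. C6-N5 breaks and N2-C9 breaks, which frees the two nitrogens from the ring as dinitrogen, with a triple bond between N5 and N2. C7-C4, drawn triple in the alkyne, becomes a bond of the new ring. That ring is a benzene ring of C4, C7, C6, C9 and the two unlabelled carbons: C4 now bears the quaternary carbon, and C7, C6 and C9 each bear one hydrogen.

B3LYP-D3(BJ)/def2-SVP for energies, geometries and harmonic frequencies alike, ideal gases at 298.15 K and 1 atm each; in this class two molecules meet at the saddle point, and barriers count from the separated molecules. The Gibbs free energy of activation is the electronic barrier plus the changes in zero-point energy and thermal enthalpy, plus the entropy term, which is minus the temperature times the change in entropy. In free energy the barrier of this step reads 41.7 kcal/mol, in electronic energy 28.0 kcal/mol: they differ by the correction, +13.7 kcal/mol. The entropy term alone comes to +13.5 kcal/mol: at the saddle point two molecules move as one unit, and free motion has turned into vibration. The class is counted over 296 steps: their median correction is +14.1 kcal/mol, and four in five of them fall between +12.9 kcal/mol and +15.4 kcal/mol; the step told here lies inside that range. Adding 14.1 kcal/mol to the electronic barrier of each of these steps gave the one in free energy to within 1.3 kcal/mol in at least four cases in five: the margin to keep. 28.0 kcal/mol plus 14.1 kcal/mol makes 42.1 kcal/mol; computed: 41.7 kcal/mol; the gap, 0.4 kcal/mol, lies inside the margin.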